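The open chain `N[C:6](C[CH2:4]O)=[O:8]` carries an amide at one end and an alcohol at the other. C6 is the carbonyl carbon: it bears the amino group, the doubly bonded O8 and a methylene group. That methylene group links C6 to C4, and C4 bears a hydroxyl group and the hydrogen H4. The product `N[C@@:6]1([OH:8])C[C@@H:4]1O` is a ring of three carbon atoms with an amino and a hydroxyl group on C6 and a hydroxyl group on C4.

Which bonds must change? C4-H4 breaks and O8-H4 forms, so H4 passes from carbon to oxygen. C6-C4 forms and closes the carbon ring. C6-O8 drops to a single bond. At the transition state the reacting atoms C4, H4, O8 and C6 make up a ring of four atoms.

What would one expect from the structures alone? The forecaster reasoned that a hydrogen passing from carbon to oxygen through so tight an array should be costly. It reasoned that the small product ring would make the step strongly endothermic, and it expected the donor groups on C6 and C4 to soften the cost only somewhat. The forecaster judged the moving of H4 to be the hard event. It expected H4 to travel to O8 before C4 would swing in to C6, so that the path would run in two stages with ring closure trailing. Because of the endothermic balance, the transition state should resemble the ring compound and come late.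

Two conventions are needed for the walk along the path. On energies, barriers are counted from the minimum at the reactant end of the path; unless something else is named they are given in electronic energy, in the gas phase, at B3LYP-D3(BJ)/def2-SVP. On bonds, by bond order is meant the Wiberg bond order in the IAO basis.

Where do the atoms stand at the start of the stretch? The thing to look at is H4 between its carbon and its oxygen: 2% into the stretch of the path in which the bonds change, the electronic energy at B3LYP-D3(BJ)/def2-SVP in the gas phase stands at 28.4 kcal/mol above the minimum at the reactant end of the path; C6-C4 is 2.29 Å long (bond order 0.02), O8-H4 is 1.66 Å long (0.08), C4-H4 is 1.24 Å long (0.85).

How high is the top? The path's own summit is an 83.9 kcal/mol barrier in electronic energy above the minimum at the reactant end of the path at B3LYP-D3(BJ)/def2-SVP in the gas phase. A single-point energy on the same geometry yields an 84.6 kcal/mol barrier in electronic energy above the minimum at the reactant end of the path at ωB97M-V/def2-TZVP//B3LYP-D3(BJ)/def2-SVP in the gas phase. On the height, the blind forecast of 72.0 kcal/mol for the barrier in electronic energy above the minimum at the reactant end of the path at B3LYP-D3(BJ)/def2-SVP in the gas phase was 11.9 kcal/mol too low.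

Where on the path is this summit? In the calculation, the transition state lies at 30% of the stretch of the path in which the bonds change. The blind forecast that the transition state would be late holds: judged by how far the bond changes have come, the transition state is late.

Do the bonds change at once or in turn? For the two bonds to hydrogen, along the path C4-H4 and O8-H4 change together. For the carbon ring, C6-C4 is half changed at 51% of the stretch of the path in which the bonds change. Concerning the sequence, the blind forecast that O8-H4 would change before C6-C4 along the path holds: along the path C6-C4 lags behind O8-H4.

How many stages does that make? The forecast that the path would run in two stages does not hold: along the path the bonds change in one stage.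

What is left to happen beyond the summit? The distance to watch now is the one between the two carbon atoms: 75% into the stretch of the path in which the bonds change, the electronic energy at B3LYP-D3(BJ)/def2-SVP in the gas phase stands at 73.3 kcal/mol above the minimum at the reactant end of the path; C6-C4 is 1.98 Å long (bond order 0.61), O8-H4 is 0.97 Å long (0.84), C4-H4 is 2.54 Å long (0.01).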